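A: Here is the step as drawn: `c1cc(ccc1Oc1ccc(Cl)cc1)-c1nnn(C[CH2:9])n1.[CH2:1]=[CH:2]C(=O)OC>>n1c(nn(n1)C[CH2:9][CH2:1][CH:2]C(OC)=O)-c1ccc(cc1)Oc1ccc(cc1)Cl`. C9-C1 is the new bond, and it forms between the two reactants. C1-C2 turns into a single bond. No bond breaks as drawn.

B: What carries what? Start with the substrate.

A: C9 is a methylene carbon with an unpaired electron, and it is joined to a second methylene carbon. That second carbon sits on a ring nitrogen. The ring has five atoms, four of them nitrogen, and its one carbon carries the diaryl ether part with the chlorine.

B: And the methyl acrylate?

A: C1 is the unsubstituted methylene end of the alkene, and C2 carries the ester group. In the drawn product the unpaired electron stands on C2, next to that ester group. The drawing shows an addition of a carbon radical to an alkene that carries an acceptor group.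

B: How long is C9-C1 at the saddle point, and how does that compare with the finished bond?

A: The optimised structures have a C9-C1 separation of 2.33 Å at the transition state, and C9-C1 measuring 1.54 Å at the end of the path.

B: And C1-C2, the alkene bond? How much has it stretched at the saddle point?

A: That bond shows C1-C2 of length 1.33 Å at the reactant end of the path, C1-C2 measuring 1.35 Å in the transition state, and C1-C2 measuring 1.49 Å at the path's end.

B: Now the energy. How large is the barrier?

A: For the energies, numbers mean gas-phase electronic energy, measured from the complex of the two partners. The origin of both energies and geometries is a neural network potential, OrbMol v2. The calculation gives a 4.5 kcal/mol barrier. One conformer and arrangement of the partners was followed, and a lower one is not ruled out.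

B: And where does the step finish?

A: It comes out with a reaction energy of -29.7 kcal/mol, between the minima at either end. The potential imitates ωB97M-V/def2-TZVPD.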